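`COc1cc[c:6]([N:4]=[N+:9]=[N-:7])[n:1]c1`

Look at the drawing first, and ask what sits next to the reacting atoms. C6 is a carbon of a pyridine ring and carries the azide chain, running N4, then N9, then N7. As drawn, N9 bears a formal plus charge and N7 a formal minus charge. The ring nitrogen N1 is bonded directly to C6, and a methoxy group stands on the carbon across the ring from C6. Here is the step: `COc1cc[c:6]([N:4]=[N+:9]=[N-:7])[n:1]c1>>COc1cc[c:6]2[n:4][n:9][n:7][n:1]2c1`. As drawn, from left to right, this step is an azide-tetrazole ring closure. Which bond must form? Compare the two sides and you find that N1-N7 is the new bond. The product has a five-membered ring fused to the six-membered ring.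

How hard should that closure be from the structures alone? The forecaster reasoned that the azide had to rotate until N7 pointed toward N1. It also expected N7 to pyramidalize as the new bond formed, but that was a mistake, since N7 ends up bonded only to N9 and N1 and so cannot be pyramidal. The forecaster reasoned that a more nucleophilic ring nitrogen would lower the barrier a little, and it thought the methoxy group would supply that help. What about the end of the step? The forecaster expected the closed form to lie below the open one in the gas phase. It reasoned that the methoxy group would tip the balance further toward the tetrazole.

Now you have one saddle point and several honest numbers, so which one do you quote? What follows is electronic energy at ωB97M-V/def2-TZVP on geometries from B3LYP-D3(BJ)/def2-SVP in the gas phase wherever nothing else is named, with each barrier counted from the reactant at its lowest located minimum. The calculation gives a barrier of 20.1 kcal/mol in electronic energy above the reactant at its lowest located minimum at ωB97M-V/def2-TZVP//B3LYP-D3(BJ)/def2-SVP in the gas phase. The blind forecast of 22.0 kcal/mol for the barrier in electronic energy above the reactant at its lowest located minimum at ωB97M-V/def2-TZVP//B3LYP-D3(BJ)/def2-SVP in the gas phase was 1.9 kcal/mol too high, which counts as a hit.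

Now walk through the kinds of energy. Your first stop is a barrier of 19.6 kcal/mol in electronic energy with zero-point energy above the reactant at its lowest located minimum at ωB97M-V/def2-TZVP//B3LYP-D3(BJ)/def2-SVP in the gas phase. Your second stop is a barrier of 19.0 kcal/mol in enthalpy above the reactant at its lowest located minimum at ωB97M-V/def2-TZVP//B3LYP-D3(BJ)/def2-SVP in the gas phase. Then comes a barrier of 20.5 kcal/mol in free energy (harmonic, 1 atm) above the reactant at its lowest located minimum at ωB97M-V/def2-TZVP//B3LYP-D3(BJ)/def2-SVP in the gas phase. What do we mean by the treatment of low modes after Grimme? Each vibration gets an entropy between that of a harmonic oscillator and that of a free rotor, closer to the rotor the softer the vibration, while zero-point energy and enthalpy stay harmonic. That treatment yields a barrier of 20.3 kcal/mol in free energy (low modes after Grimme, 1 atm) above the reactant at its lowest located minimum at ωB97M-V/def2-TZVP//B3LYP-D3(BJ)/def2-SVP in the gas phase. Switch the standard state and you read a barrier of 20.5 kcal/mol in free energy (harmonic, 1 M) above the reactant at its lowest located minimum at ωB97M-V/def2-TZVP//B3LYP-D3(BJ)/def2-SVP in the gas phase. The same switch with the low modes treated this way brings you to a barrier of 20.3 kcal/mol in free energy (low modes after Grimme, 1 M) above the reactant at its lowest located minimum at ωB97M-V/def2-TZVP//B3LYP-D3(BJ)/def2-SVP in the gas phase.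

Next, hold the structures still and vary the method. With the saddle point and the minima on both sides kept as optimised at B3LYP-D3(BJ)/def2-SVP, the barrier in electronic energy above the reactant at its lowest located minimum in the gas phase comes to 20.8 kcal/mol at B3LYP-D3(BJ)/def2-SVP, 18.7 kcal/mol at B3LYP/6-31G(d), 22.1 kcal/mol at ωB97X-D/def2-SVP, 22.0 kcal/mol at ωB97X-D/def2-TZVP and 20.1 kcal/mol at ωB97M-V/def2-TZVP. Now take those levels one at a time. In electronic energy in the gas phase, the change from B3LYP-D3(BJ)/def2-SVP to B3LYP/6-31G(d)//B3LYP-D3(BJ)/def2-SVP lowers the barrier, counted from the reactant at its lowest located minimum, by 2.1 kcal/mol. Then, in electronic energy in the gas phase, the change from B3LYP-D3(BJ)/def2-SVP to ωB97X-D/def2-SVP//B3LYP-D3(BJ)/def2-SVP raises the barrier, counted from the reactant at its lowest located minimum, by 1.3 kcal/mol. Finally, in electronic energy in the gas phase, the change from B3LYP-D3(BJ)/def2-SVP to ωB97X-D/def2-TZVP//B3LYP-D3(BJ)/def2-SVP raises the barrier, counted from the reactant at its lowest located minimum, by 1.2 kcal/mol.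

What happens when you surround the molecule with a continuum? Going from the gas phase to a conductor-like polarizable continuum model of toluene at B3LYP-D3(BJ)/def2-SVP, in electronic energy, moves the barrier, counted from the reactant at its lowest located minimum, by 0.8 kcal/mol, which counts as about the same. Then, going from the gas phase to the SMD (solvation model based on density) continuum model of toluene at B3LYP-D3(BJ)/def2-SVP, in electronic energy, lowers the barrier, counted from the reactant at its lowest located minimum, by 1.5 kcal/mol. For the other solvent, going from the gas phase to a conductor-like polarizable continuum model of acetonitrile at B3LYP-D3(BJ)/def2-SVP, in electronic energy, lowers the barrier, counted from the reactant at its lowest located minimum, by 1.7 kcal/mol. Its second model tells you this: going from the gas phase to the SMD (solvation model based on density) continuum model of acetonitrile at B3LYP-D3(BJ)/def2-SVP, in electronic energy, lowers the barrier, counted from the reactant at its lowest located minimum, by 2.4 kcal/mol.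

Where does the step lead? The closure has a 0.9 kcal/mol reaction energy in electronic energy between the minima at the two ends of the path at B3LYP-D3(BJ)/def2-SVP in the gas phase. The calculation then reports a -5.2 kcal/mol reaction energy in electronic energy between the minima at the two ends of the path at ωB97M-V/def2-TZVP//B3LYP-D3(BJ)/def2-SVP in the gas phase. The same step shows a -5.2 kcal/mol reaction energy in electronic energy between the separate, relaxed molecules of the two sides at ωB97M-V/def2-TZVP//B3LYP-D3(BJ)/def2-SVP in the gas phase. The blind forecast of -4.0 kcal/mol for the reaction energy in electronic energy between the separate, relaxed molecules of the two sides at ωB97M-V/def2-TZVP//B3LYP-D3(BJ)/def2-SVP in the gas phase was 1.2 kcal/mol too high, which counts as a hit.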